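Bonds to track in `COc1cccc([C@:1]2(C)[CH2:9][C:2](=O)[O:4]2)c1>>COc1cccc([C:1](C)=[O:4])c1.O=[C:2]=[CH2:9]`: C9-C1 and O4-C2 break, C9-C2 rises to a double bond, and C1-O4 rises to a double bond. No bond forms between atoms that start apart.

Now the reactant on its own, `COc1cccc([C@:1]2(C)[CH2:9][C:2](=O)[O:4]2)c1`. It is a beta-lactone: a four-membered ring, and walking round it goes C1, C9, C2, O4 and back to C1. O4 is the ring oxygen. C2 is the lactone's carbonyl carbon, so it carries an oxygen outside the ring, and that oxygen stays on C2 into the product. C9 is the ring methylene, with its two hydrogens, between C1 and C2. C1 holds O4, C9, a methyl group and the aryl ring, whose methoxy group stands meta to C1. Those are four different groups, so C1 is a stereocentre in the reactant.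

Next, the two breaks on the ring. C9-C1 and O4-C2 sit opposite each other, so breaking both cuts the ring into two fragments of two ring atoms each. One fragment is C1 with O4. It keeps the methyl group and the aryl ring on C1 and is the ketone `COc1cccc([C:1](C)=[O:4])c1`, where C1 is a carbonyl carbon and no stereocentre any longer. The other fragment is C9 with C2, which is ketene, `[CH2:9]=[C:2]=O`: C2 carries one double bond to C9 and one to its own oxygen, and C9 is a methylene end. The lactone's two oxygens part company: O4 goes with the ketone, the carbonyl oxygen of C2 with ketene. No hydrogen moves in this step, and the methoxy group appears unchanged on the product side. The ledger for the ring: four single bonds on the left; on the right two of those links are gone and two are double.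

The question for the calculation is how high the saddle point between these structures stands. No structure was relaxed in a solvent: each number there rests on single points at the gas-phase geometries and is set against the gas phase; energies are electronic, at B3LYP-D3(BJ)/def2-SVP, the barrier counted from the minimum at the reactant end of the path; 0.5 kcal/mol or less counts as about the same. For this ring splitting the calculation finds a barrier of 45.5 kcal/mol in the gas phase. In the conductor-like model acetonitrile lowers the barrier by 0.6 kcal/mol and toluene lowers it by 0.3 kcal/mol: the second counts as about the same as in the gas phase. In SMD acetonitrile lowers the barrier by 0.1 kcal/mol and toluene raises it by 0.1 kcal/mol: both count as about the same as in the gas phase. For each solvent the two continuum models, the conductor-like one and SMD, give barriers within 0.5 kcal/mol of each other. The charges are IAO charges. The labelled atoms are C1, C9, C2 and O4, the ring atoms of the reactant as drawn: C9-C1 and O4-C2 break at them, and C9-C2 and C1-O4 rise to double bonds. The labelled atoms bear 0.13 e more charge, whatever its sign, at the transition state than at the reactant end of the path. In every 100 steps computed alike whose labelled atoms bear over 0.10 e more charge, signs aside, at the transition state, acetonitrile in the conductor-like model lowers the barrier in 62, raises it in 17 and leaves it about the same in 21: this step belongs to the 62 with the lower barrier; in SMD acetonitrile leaves this step's barrier about the same. For steps of this kind the more reliable ωB97M-V/def2-TZVP puts the gas-phase barrier about 5 kcal/mol higher than B3LYP-D3(BJ)/def2-SVP does, which would make it about 50 kcal/mol for this step.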